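`N#C[C:9]#[N+:3][O-:5].CCN(C)[C:2]#[N:1]`

A single group separates the two reactions: on C9 of the nitrile oxide, the cyano member carries a cyano group and the isopropyl member an isopropyl group. The cyano member is drawn as `N#C[C:9]#[N+:3][O-:5].CCN(C)[C:2]#[N:1]>>CCN(C)[c:2]1[o:5][n:3][c:9](C#N)[n:1]1`, and the isopropyl member as `CC(C)[C:9]#[N+:3][O-:5].CCN(C)[C:2]#[N:1]>>CCN(C)[c:2]1[o:5][n:3][c:9](C(C)C)[n:1]1`. The other reactant is the same in both, `CCN(C)[C:2]#[N:1]`, and its carbon-nitrogen triple bond adds across the C9-N3-O5 unit. Two bonds form, C9-N1 and O5-C2, and they close a five-membered ring of C9, N3, O5, C2 and N1, drawn for the cyano member as `CCN(C)[c:2]1[n:1][c:9](C#N)[n:3][o:5]1`. The varied group stands directly on C9, an atom that gains a bond. O5 is two bonds away from C9 along the chain through N3, and C2 belongs to the other reactant.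

What does the exchange on C9 do to the barrier? Does the new bond at C9 look different at the two transition states, and does the new bond between O5 and C2, away from the group, look different too? Where does each path end?

Unless the sentence names something else, read every energy as electronic energy at ωB97M-V/def2-TZVP on geometries from B3LYP-D3(BJ)/def2-SVP in the gas phase and every barrier as measured from the separated molecules. For the barrier, the calculation shows that going from the cyano member to the isopropyl member lowers the barrier in electronic energy above the separated molecules at ωB97M-V/def2-TZVP//B3LYP-D3(BJ)/def2-SVP in the gas phase by 1.9 kcal/mol, from 12.3 kcal/mol to 10.4 kcal/mol.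

In each member the reacting atoms form a ring of five atoms at the transition state. The bond to look at next is the one on the carbon that bears the group. In the optimised structures, C9-N1 at the transition state of the cyano member, 1.96 Å, is shorter than that bond at the transition state of the isopropyl member, 2.04 Å. By bond order is meant the Wiberg bond order in the IAO basis, at B3LYP-D3(BJ)/def2-SVP. How far has C9-N1 come in bond order at each saddle point? The share of its change in bond order that C9-N1 has made at the transition state of the cyano member, 28%, and that at the transition state of the isopropyl member, 24%, are about the same.

The other new bond joins O5 to C2, and its atoms carry no varied group. How long is it at each saddle point? O5-C2 at the transition state of the cyano member, 2.58 Å, is longer than that bond at the transition state of the isopropyl member, 2.35 Å. How much of its change in bond order has it made? The share of its change in bond order that O5-C2 has made at the transition state of the isopropyl member, 16%, is larger than that at the transition state of the cyano member, 10%.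

As for the place of the saddle point on the path, the transition state is early in both members. Both paths end in the five-membered ring, and in the calculation the reaction energy in electronic energy between the separate, relaxed molecules of the two sides at ωB97M-V/def2-TZVP//B3LYP-D3(BJ)/def2-SVP in the gas phase for the cyano member, -70.1 kcal/mol, and that for the isopropyl member, -69.7 kcal/mol, are about the same. Another pair of barriers stands beside these: the barrier in electronic energy above the separated molecules at B3LYP-D3(BJ)/def2-SVP in the gas phase for the isopropyl member, 6.7 kcal/mol, is lower than that for the cyano member, 9.5 kcal/mol.

Does the O5-C2 distance at the transition state go along with the barrier here?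

In this pair the lower barrier in electronic energy above the separated molecules at ωB97M-V/def2-TZVP//B3LYP-D3(BJ)/def2-SVP in the gas phase goes with the shorter O5-C2 distance at the transition state.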